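In `CC(=O)[C:3]#[N+:5][N-:8]C.C1CC1[C:6]#[CH:7]>>CC(=O)[c:3]1[n:5][n:8](C)[cH:7][c:6]1C1CC1`, an acetyl group sits on C3 and a methyl group on N8, and on the other partner a cyclopropyl ring sits on C6, with a hydrogen on C7. N5 stands between C3 and N8. As drawn, from left to right, this step is a 1,3-dipolar cycloaddition of a nitrile imine to an alkyne. The new bonds are C3-C6 and N8-C7. The product `CC(=O)c1nn(C)cc1C1CC1` holds a five-membered ring.

From these structures one would expect the acetyl group on C3 to pull electron density out of the dipole. The forecaster reasoned that the dipole would act as the acceptor and the alkyne as the donor. It reasoned that joining C3 to the substituted carbon C6 would give the less favorable orbital match. The barrier should then stand above that of the best-matched orientation. The forecaster assumed a reactive dipole and an early transition structure, which should keep the barrier in check. The forecaster reasoned that two pi bonds would become two sigma bonds in an aromatic ring, and that the high-energy nitrile imine would add to the release.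

For the energies that follow, the level is ωB97M-V/def2-TZVP//B3LYP-D3(BJ)/def2-SVP in the gas phase, the energies are given in electronic energy and a barrier is counted from the separated molecules, unless something else is named. The calculation gives an 8.8 kcal/mol barrier at ωB97M-V/def2-TZVP//B3LYP-D3(BJ)/def2-SVP in the gas phase, in electronic energy, above the separated molecules. The blind forecast of 15.0 kcal/mol for the barrier in electronic energy above the separated molecules at ωB97M-V/def2-TZVP//B3LYP-D3(BJ)/def2-SVP in the gas phase turned out 6.2 kcal/mol too high.

The same saddle point also carries a 12.3 kcal/mol barrier at ωB97M-V/def2-TZVP//B3LYP-D3(BJ)/def2-SVP in the gas phase, in electronic energy, above the complex of the two partners. Counted from the complex of the two partners the barrier in electronic energy at B3LYP-D3(BJ)/def2-SVP in the gas phase is 5.8 kcal/mol higher than counted from the separated molecules. One caution: in a basis of this size each partner borrows the other's basis functions once the two are close, which lowers the complex and the transition state by a few kcal/mol against the separated molecules (basis-set superposition).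

The next question concerns the method, with the geometries left untouched. Level after level on the same structures (the saddle point and the minima on both sides, from B3LYP-D3(BJ)/def2-SVP), the barrier in electronic energy above the separated molecules in the gas phase reads 4.4 kcal/mol at B3LYP-D3(BJ)/def2-SVP, 10.0 kcal/mol at B3LYP/6-31G(d), 3.4 kcal/mol at B3LYP-D3(BJ)/6-31G(d), 7.7 kcal/mol at ωB97X-D/def2-SVP and 8.8 kcal/mol at ωB97M-V/def2-TZVP. Two of these readings can be set against the first one. With B3LYP-D3(BJ)/def2-SVP as the reference, B3LYP/6-31G(d)//B3LYP-D3(BJ)/def2-SVP gives a barrier, counted from the separated molecules, that is 5.6 kcal/mol higher, in electronic energy in the gas phase. With B3LYP-D3(BJ)/def2-SVP as the reference, ωB97X-D/def2-SVP//B3LYP-D3(BJ)/def2-SVP gives a barrier, counted from the separated molecules, that is 3.3 kcal/mol higher, in electronic energy in the gas phase.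

Continuum solvent comes last. The barrier, counted from the separated molecules, rises by 1.5 kcal/mol on the way from the gas phase into a conductor-like polarizable continuum model of toluene, at B3LYP-D3(BJ)/def2-SVP, in electronic energy, and the barrier, counted from the separated molecules, rises by 1.7 kcal/mol on the way from the gas phase into the SMD (solvation model based on density) continuum model of toluene, at B3LYP-D3(BJ)/def2-SVP, in electronic energy. The barrier, counted from the separated molecules, rises by 2.7 kcal/mol on the way from the gas phase into a conductor-like polarizable continuum model of acetonitrile, at B3LYP-D3(BJ)/def2-SVP, in electronic energy, and the barrier, counted from the separated molecules, rises by 2.7 kcal/mol on the way from the gas phase into the SMD (solvation model based on density) continuum model of acetonitrile, at B3LYP-D3(BJ)/def2-SVP, in electronic energy.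

The step leads on to the pyrazole ring of the product. The path has a reaction energy of -110.5 kcal/mol at ωB97M-V/def2-TZVP//B3LYP-D3(BJ)/def2-SVP in the gas phase, in electronic energy, between the minima at the two ends of the path. The path also has a reaction energy of -107.1 kcal/mol at B3LYP-D3(BJ)/def2-SVP in the gas phase, in electronic energy, between the minima at the two ends of the path. The step carries a reaction energy of -114.0 kcal/mol at ωB97M-V/def2-TZVP//B3LYP-D3(BJ)/def2-SVP in the gas phase, in electronic energy, between the separate, relaxed molecules of the two sides. The blind forecast of -68.0 kcal/mol for the reaction energy in electronic energy between the separate, relaxed molecules of the two sides at ωB97M-V/def2-TZVP//B3LYP-D3(BJ)/def2-SVP in the gas phase turned out 46.0 kcal/mol too high.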